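`C[C@@H:4]1[C:9](=O)[CH:7]=[C:2]1c1ccoc1>>C/[CH:4]=[C:2](/c1ccoc1)[CH:7]=[C:9]=O`

`C[C@@H:4]1[C:9](=O)[CH:7]=[C:2]1c1c(F)c(F)c(F)c(F)c1F>>C/[CH:4]=[C:2](/c1c(F)c(F)c(F)c(F)c1F)[CH:7]=[C:9]=O`

Each of the two reactions drawn here, read from left to right, is an electrocyclic ring opening of a cyclobutenone to a vinylketene.

The one change between the two structures is the group on C2: the 3-furyl member carries a 3-furyl group there, the pentafluorophenyl member a pentafluorophenyl group. The 3-furyl group is a five-membered ring of four carbons and one oxygen. The pentafluorophenyl group is a six-membered carbon ring with fluorine on five of its carbons. Each group is bonded to C2 through a ring carbon. Everything else is common to both reactants. Each reactant is built on a four-membered ring. Its ring atoms, in sequence, are C2, C4, C9 and C7. C9 is the carbonyl carbon, C7 carries one hydrogen and is double-bonded to C2, and C4 is a stereocentre carrying a methyl group and one hydrogen. In both members one bond breaks, C9-C4, and no new bond forms between atoms that were apart. The ring opens there. C2-C4 rises to a double bond, C7-C2 drops to a single bond, and C9-C7 rises to a double bond. The changed group sits directly on C2, an atom that keeps both its ring neighbours while the bonds to them change order; C2 lies next to C4, one end of the broken bond. The products are open chains: C4, still carrying the methyl group, is double-bonded to C2, which carries the changed group and is singly bonded to C7, and C7, C9 and the oxygen form the ketene unit.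

No lower barrier is named where the two lie within 1.0 kcal/mol; the barriers are told in electronic energy, all of them at B3LYP-D3(BJ)/def2-SVP; both members' barriers are counted from the reactant at its lowest located minimum; both media are asked on one set of geometries, optimised in the gas phase.

For the 3-furyl member the barrier in the gas phase is 29.3 kcal/mol, for the pentafluorophenyl member it is 30.7 kcal/mol: the two lie 1.4 kcal/mol apart, and the 3-furyl member has the lower barrier.

The barriers in a conductor-like polarizable continuum model of toluene are 30.5 kcal/mol for the 3-furyl member and 31.7 kcal/mol for the pentafluorophenyl member; between the two lies a gap of 1.2 kcal/mol, the 3-furyl member being the lower.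

With the change of medium the 3-furyl member's barrier moves by +1.2 kcal/mol and the pentafluorophenyl member's by +1.0 kcal/mol; the gap between the two, counted as the pentafluorophenyl member's barrier less the 3-furyl member's, changes from +1.4 kcal/mol to +1.2 kcal/mol, by 0.2 kcal/mol.

Over 350 counted pairs, made of 307 reactions of this class, by size, the median move is 0.8 kcal/mol for a barrier and 0.2 kcal/mol for a gap, and eight gaps of ten move by 0.4 kcal/mol or less; counted over the 237 pairs whose gap is called in the gas phase: the same order in the conductor-like model of toluene in 224, the other order in none, too close to call in 13; this pair is among those counted.

Turning to a further pair of the class, carry the gap over from the gas phase to the conductor-like model of toluene unchanged and allow 0.4 kcal/mol, which covers eight cases of ten; against a gap's 0.2 kcal/mol, a barrier's own median move is 0.8 kcal/mol: twice as much or more; what is counted is how the change of medium carries through a pair, not the error of the continuum model.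

This pair's gap moves by 0.2 kcal/mol, within the 0.4 kcal/mol that eight of ten keep; and the order stands: the lower barrier is the 3-furyl member's in the gas phase and in the conductor-like model of toluene.

How often such an estimate holds was counted on some computed cases of the class; for further cases it may hold less often.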